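`COC(OC)/[CH:2]=[S+:5]/[O-:6].FC(F)(F)[C:1]#[CH:7]`

Bonds to make: C2-C1 forms, joining the carbon of the carbon-sulfur double bond to the alkyne carbon that carries the trifluoromethyl group, and O6-C7 forms, joining the oxygen to the terminal carbon that carries hydrogen. Nothing comes apart completely. C2-S5 drops to a single bond, and C1-C7 goes from triple to double. S5-O6 is drawn as a single bond on both sides of the arrow. What differs in the drawing at those two atoms is the formal charge: plus on S5 and minus on O6 in the reactant, none in the product.

The sulfur partner is `COC(OC)/[CH:2]=[S+:5]/[O-:6]`. C2 carries one hydrogen and a dimethoxymethyl group, a carbon with two methoxy groups and a hydrogen of its own. That group stands directly on a reacting atom, and as drawn it lies trans to O6 across C2-S5. The other partner is trifluoropropyne, `FC(F)(F)[C:1]#[CH:7]`. C1 carries the trifluoromethyl group and C7 carries a hydrogen.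

The product is `COC(OC)[C@H:2]1[S:5][O:6][CH:7]=[C:1]1C(F)(F)F`. It contains a ring of five atoms, running C2, S5, O6, C7, C1 and back to C2. Sulfur and oxygen are neighbours in this ring, and the remaining three ring atoms are carbons. C2 keeps its hydrogen and the dimethoxymethyl group, and it is now a ring carbon between S5 and C1, drawn with a defined configuration. C1 keeps the trifluoromethyl group and C7 keeps its hydrogen, and these two carbons are the ends of the ring's double bond. The dimethoxymethyl and trifluoromethyl groups end up on neighbouring ring carbons. O6 links S5 to C7, and S5 carries no substituent outside the ring.

A card of this reaction's class is counted over 49 reactions that we have computed ourselves, each with a path that joins its two ends; each is, as drawn, a 1,3-dipolar cycloaddition of a sulfine (a thiocarbonyl oxide) to an alkyne; all of them are computed here along the path that bonds the substituted carbon of the alkyne to the carbon end of the dipole, and vary in the group trans to the oxygen on the thiocarbonyl S-oxide's hydrogen-bearing carbon and in the group on the triple bond. At ωB97M-V/def2-TZVP//B3LYP-D3(BJ)/def2-SVP in the gas phase, all energies are electronic; a barrier counts from the separated molecules. From 14.8 kcal/mol to 23.4 kcal/mol run the middle eight tenths of the card's barriers; the median of all is 16.8 kcal/mol. The card's test on itself: each member is left out in turn and given the median of the others; the mean absolute error is 2.6 kcal/mol, and 53% of the estimates lie within two kcal/mol. The card's estimate for this reaction, made without it, comes to 16.8 kcal/mol. Calculated, the barrier is 17.4 kcal/mol. Among the card's barriers this one lies inside the span that holds eight of ten. The estimate is 0.6 kcal/mol too low; this miss is smaller than the card's mean error, 2.6 kcal/mol. At the saddle point, C2-C1: between 2.29 Å and 2.43 Å in eight of ten of the card's reactions, 2.35 Å by the card's estimate, 2.34 Å in the calculation; O6-C7: between 1.92 Å and 2.09 Å in eight of ten of the card's reactions, 2.02 Å by the card's estimate, 2.07 Å in the calculation. The saddle point is early, judged by how far the bond changes have come.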